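Bonds to settle in `C[C@@:4]1(c2ccc(Cl)cc2)[CH2:1][C:9](=O)[O:2]1>>C[C:4](c1ccc(Cl)cc1)=[CH2:1].O=[C:9]=[O:2]`: C1-C9 breaks and C4-O2 breaks.

As drawn, from left to right, this step is a loss of carbon dioxide from a beta-lactone ([2+2] cycloreversion to an alkene).

The reactant `C[C@@:4]1(c2ccc(Cl)cc2)[CH2:1][C:9](=O)[O:2]1` is a four-membered ring of C4, C1, C9 and O2. C4 is a stereocentre and carries a methyl group and a para-chlorophenyl group beside its ring bonds to C1 and O2. The chlorine stands para to C4 on the benzene ring. C1 is a methylene carbon with two hydrogens, bonded to C4 and C9. C9 is the carbonyl carbon, double-bonded to its exocyclic oxygen and single-bonded to O2. The product `[CH2:1]=[C:4](C)c1ccc(Cl)cc1` is the alkene. C1-C4 rises to a double bond. The other product, `O=[C:9]=[O:2]`, is carbon dioxide. O2-C9 rises to a double bond. C9 then has two double bonds, one to O2 and one to the oxygen of the carbonyl group. The alkene carbon C4 is no stereocentre.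

Barriers are told in electronic energy, at B3LYP-D3(BJ)/def2-SVP; the structures are the gas-phase ones throughout, and a solvent model is laid on them in single-point calculations; the zero of every barrier is the reactant at its lowest located minimum. The barrier of this step is 30.5 kcal/mol in the gas phase, 27.0 kcal/mol in a conductor-like polarizable continuum model of toluene: the change of medium shifts the barrier by -3.5 kcal/mol. Across the 172 steps counted in this class, the shift of the barrier has -2.1 kcal/mol as its median and -3.5 kcal/mol to -0.3 kcal/mol as the span of eight in ten; this step is one of the counted; it lies at the lower edge of that span. With a further step of the class in view, take 2.1 kcal/mol off the value in the gas phase, and the result estimates that step's barrier in the conductor-like model of toluene; the margin that goes with the estimate is 1.8 kcal/mol (so far does the span reach from its median); the margin speaks of the shift alone and leaves open whether the continuum model is right; more than half of the median shift is margin here (1.8 kcal/mol of 2.1 kcal/mol): the direction carries to a further step, the size much less so. Carried out on this step, the rule gives 30.5 kcal/mol less 2.1 kcal/mol, that is 28.4 kcal/mol, while the conductor-like model of toluene gives 27.0 kcal/mol; the gap, 1.4 kcal/mol, lies inside the margin; had nothing been taken off, 3.5 kcal/mol would lie between the two.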